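What does a pair of drawn structures tell before any energy is known? The forecaster thought of a cycloaddition on seeing them, with a chain of three nitrogen atoms meeting a carbon-carbon double bond. To keep the names straight: partner A is `[N-:3]=[N+:9]=[N:6]c1ccc(C(F)(F)F)cc1`, which bears N3, N6 and N9, and partner B is `[CH2:8]=[CH:2]C(N)=O`, which bears C2 and C8. As drawn, N6 carries the aryl ring with its trifluoromethyl group, N9 is the middle nitrogen and N3 is the free end. In the other molecule C2 carries the amide group and C8 is the methylene end. N6-C8 forms and N3-C2 forms, so a ring closes, and the whole change reads `FC(F)(F)c1ccc([N:6]=[N+:9]=[N-:3])cc1.NC(=O)[CH:2]=[CH2:8]>>NC(=O)[C@H:2]1[N:3]=[N:9][N:6](c2ccc(C(F)(F)F)cc2)[CH2:8]1`.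

The forecaster reasoned, mistakenly, that the trifluoromethyl group would make N6 the more electrophilic end of the nitrogen chain; in an azide the free end, here N3, is the more electrophilic one. It reasoned that the amide group would leave the alkene electron poor, with the larger lobe of its occupied orbital on C8. The forecaster concluded that the contact of N6 with C8 should carry the reaction, so that N6-C8 should be the closer contact and N3-C2 should be noticeably longer. On the height of the barrier, the forecaster argued that with both molecules electron poor no orbital pairing would stand out, so the value should lie in the usual range for uncatalysed additions of this kind. On the place of the saddle point, the forecaster judged that the step would release energy while both new bonds would still be incomplete, and it concluded that the transition state should be central.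

What has to be known before any of this can be weighed? To begin with, whether there is a proper saddle point at all. The optimised structure has a single imaginary frequency of 362i cm-1, the reacting atoms form a ring of five atoms there, and the path runs in one stage.

How close have the atoms come? At the aryl-bearing nitrogen the geometry shows N6-C8 at 2.10 Å at the transition state. For this contact, the forecast of 2.08 Å for N6-C8 came out 0.02 Å too short, which counts as a hit. The finished bond gives the scale, with N6-C8 at 1.46 Å at the product end of the path. At the other end of the nitrogen chain the calculation finds N3-C2 at 2.21 Å at the transition state. The forecast of 2.32 Å for N3-C2 came out 0.11 Å too long, which counts as a hit. Here the scale is N3-C2 at 1.48 Å at the product end of the path.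

A length alone does not say how much bonding there is, and a second measure is needed: by bond order is meant the Wiberg bond order in the IAO basis, at B3LYP-D3(BJ)/def2-SVP. On that measure the bond order of N6-C8 at the transition state, 0.35, and that of N3-C2, 0.32, are about the same. The old bonds can be asked the same question, and the saddle point has a bond order of 1.53 for C8-C2 at the transition state and a bond order of 2.12 for N3-N9. How evenly do all these changes run? The answer is a synchronicity of 0.95 at the transition state. How much of the way is covered? In the calculation, on average the two forming bonds stand at 34% of their change in bond order at the transition state. As to where on the path the saddle point lies, the blind forecast that the transition state would be central does not hold: the transition state is early.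

What do the orbitals say about the two possible pairings? Computed for the separate molecules, the gap from the HOMO of partner A to the LUMO of partner B at B3LYP-D3(BJ)/def2-SVP, 5.8 eV, is larger than the gap from the HOMO of partner B to the LUMO of partner A at B3LYP-D3(BJ)/def2-SVP, 5.3 eV.

Now the energies, and a convention must come before them: the level is ωB97M-V/def2-TZVP//B3LYP-D3(BJ)/def2-SVP in the gas phase and the energies are given in electronic energy, unless something else is named; a barrier is counted from the separated molecules. What does it cost to bring each molecule into shape? At the geometry's own level, the electronic distortion energy of partner A at B3LYP-D3(BJ)/def2-SVP in the gas phase, 19.8 kcal/mol, is larger than that of partner B, 5.5 kcal/mol. Against that cost stands an electronic interaction energy of -15.4 kcal/mol between the two distorted partners at the transition state at B3LYP-D3(BJ)/def2-SVP in the gas phase. The same level yields a barrier in electronic energy above the separated molecules at B3LYP-D3(BJ)/def2-SVP in the gas phase that comes to 10.0 kcal/mol. What lies at the end of the path? The ring closure comes with a reaction energy of -33.4 kcal/mol in electronic energy between the separate, relaxed molecules of the two sides at ωB97M-V/def2-TZVP//B3LYP-D3(BJ)/def2-SVP in the gas phase. How high, finally, is the climb? The saddle point gives a barrier in electronic energy above the separated molecules at ωB97M-V/def2-TZVP//B3LYP-D3(BJ)/def2-SVP in the gas phase that comes to 16.0 kcal/mol. Set against that figure, the blind forecast of 19.0 kcal/mol for the barrier in electronic energy above the separated molecules at ωB97M-V/def2-TZVP//B3LYP-D3(BJ)/def2-SVP in the gas phase came out 3.0 kcal/mol too high.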